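`C[CH2:7][NH:3][CH:9](O)[CH3:8]`

A: Start with the ring in which the bonds change. It has five members: H7, C7, N3, C9 and C8. In `C[CH2:7][NH:3][CH:9](O)[CH3:8]` four of its links are already bonds, namely C7-H7, the two carbon-nitrogen bonds at N3, and C9-C8. The fifth side, between C8 and H7, is open.

B: And the products?

A: `C[CH2:7][NH:3][CH:9](O)[CH3:8]>>C/[CH:7]=[NH+:3]\[CH-:9]O.[CH4:8]` shows them. The methyl carbon C8 leaves C9 and takes H7 with it as methane, `C`. What remains is `C/[CH:7]=[NH+:3]\[CH-:9]O`, drawn with a double bond from C7 to N3, a positive formal charge on N3 and a negative one on C9, which keeps its hydroxyl group.

B: So C8-H7 forms, while C9-C8 breaks and C7-H7 breaks. One hydrogen changes carbon, one methyl group departs. What do you want to know?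

A: Three things. Where on the path does the transition state lie? How high is it? And does H7 let go of C7 while it is being taken up by C8, or are these separate events?

B: Then we need conventions. What do bond order and energy mean here?

A: For the bonds, charges are IAO charges and bond orders are Wiberg bond orders in the IAO basis. For the heights, energies are given in electronic energy at B3LYP-D3(BJ)/def2-SVP in the gas phase, unless something else is named, and a barrier is counted from the minimum at the reactant end of the path.

B: Good. Pick a point on the way up and look at all three contacts: the distance from C8 to its old partner C9, the distance from C8 to H7, and the hold of C7 on H7.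

A: The computed path has such a point: 49% into the stretch of the path in which the bonds change, the electronic energy at B3LYP-D3(BJ)/def2-SVP in the gas phase stands at 66.0 kcal/mol above the minimum at the reactant end of the path; C8-H7 is 1.86 Å long (bond order 0.12), C9-C8 is 2.47 Å long (0.53), C7-H7 is 1.12 Å long (0.82).

B: Where is the top from there?

A: According to the calculation, the transition state comes at 64% of the stretch of the path in which the bonds change.

B: And its character, judged by the bonds?

A: On that count, judged by how far the bond changes have come, the transition state is central.

B: Now the height.

A: The path's own summit gives a barrier of 74.3 kcal/mol in electronic energy above the minimum at the reactant end of the path at B3LYP-D3(BJ)/def2-SVP in the gas phase. A single-point energy on the same geometries gives a barrier of 82.6 kcal/mol in electronic energy above the minimum at the reactant end of the path at ωB97M-V/def2-TZVP//B3LYP-D3(BJ)/def2-SVP in the gas phase.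

B: Go past the top. The thing to watch now is H7: which carbon holds it, and at what distance the other one stands. Look also at what remains between C9 and C8.

A: On the product side, 75% into the stretch of the path in which the bonds change, the electronic energy at B3LYP-D3(BJ)/def2-SVP in the gas phase stands at 65.3 kcal/mol above the minimum at the reactant end of the path; C8-H7 is 1.13 Å long (bond order 0.81), C9-C8 is 2.59 Å long (0.09), C7-H7 is 1.71 Å long (0.16).

B: That leaves your third question, the two bonds to H7.

A: Each has a midpoint of its own. For the new bond, C8-H7 reaches half of its change at 65% of the stretch of the path in which the bonds change. For the old one, C7-H7 reaches half of its change at 65% of that stretch.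

B: And the verdict on the pair?

A: In the calculation, along the path C8-H7 and C7-H7 change together.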